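When one saddle point comes with several numbers, which of them is "the barrier"?

Let us start from the structures, with the step as drawn: `COc1cccc([N:9]=[N+:8]=[N-:3])c1.CO[C:6]#[CH:5]>>COc1cccc(-[n:9]2[n:8][n:3][cH:5][c:6]2OC)c1`. N9 carries the benzene ring, and that ring bears a methoxy group of its own. N8 stands between N9 and N3, and N3 is the open end of the nitrogen chain. On the other partner, C6 carries the oxygen of a second methoxy group, and C5 carries a hydrogen. The product shows two new bonds, N9-C6 and N3-C5. Its ring holds five atoms.

The step drawn here, read from left to right, is a 1,3-dipolar cycloaddition of an azide to an alkyne.

Now the questions. How high is the climb to the saddle point? In which kind of energy is that height given? And from where is it counted?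

We need a convention before any number: unless the sentence names something else, read every energy as electronic energy at ωB97M-V/def2-TZVP on geometries from B3LYP-D3(BJ)/def2-SVP in the gas phase and every barrier as measured from the separated molecules. On that footing the calculation gives an 18.5 kcal/mol barrier at ωB97M-V/def2-TZVP//B3LYP-D3(BJ)/def2-SVP in the gas phase, in electronic energy, above the separated molecules.

Now walk along the kinds of energy, one at a time. The first move from the bare value brings a 19.1 kcal/mol barrier at ωB97M-V/def2-TZVP//B3LYP-D3(BJ)/def2-SVP in the gas phase, in electronic energy with zero-point energy, above the separated molecules. Next comes an 18.8 kcal/mol barrier at ωB97M-V/def2-TZVP//B3LYP-D3(BJ)/def2-SVP in the gas phase, in enthalpy, above the separated molecules.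

The free energy of activation is the free energy of the transition state minus the free energy of whatever the count starts from.

Its first form here is a 30.0 kcal/mol barrier at ωB97M-V/def2-TZVP//B3LYP-D3(BJ)/def2-SVP in the gas phase, in free energy (harmonic, 1 atm), above the separated molecules. A different treatment of the low modes brings a 31.6 kcal/mol barrier at ωB97M-V/def2-TZVP//B3LYP-D3(BJ)/def2-SVP in the gas phase, in free energy (low modes after Grimme, 1 atm), above the separated molecules. Going back to the harmonic treatment and changing the standard state, the calculation arrives at a 28.1 kcal/mol barrier at ωB97M-V/def2-TZVP//B3LYP-D3(BJ)/def2-SVP in the gas phase, in free energy (harmonic, 1 M), above the separated molecules. With both changes in place, the saddle point stands at a 29.7 kcal/mol barrier at ωB97M-V/def2-TZVP//B3LYP-D3(BJ)/def2-SVP in the gas phase, in free energy (low modes after Grimme, 1 M), above the separated molecules.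

Up to here every count began at the separated molecules. The two partners also form a complex, and that minimum is a second starting point. Taken from there, the same saddle point carries a 24.4 kcal/mol barrier at ωB97M-V/def2-TZVP//B3LYP-D3(BJ)/def2-SVP in the gas phase, in electronic energy, above the complex of the two partners.

How far apart do the two zeros lie? Counted from the complex of the two partners the barrier in electronic energy at B3LYP-D3(BJ)/def2-SVP in the gas phase is 7.2 kcal/mol higher than counted from the separated molecules. One caution: in a basis of this size each partner borrows the other's basis functions once the two are close, which lowers the complex and the transition state by a few kcal/mol against the separated molecules (basis-set superposition).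

That leaves the place where the step leads, the product end of the path.

The step has a reaction energy of -69.4 kcal/mol at B3LYP-D3(BJ)/def2-SVP in the gas phase, in electronic energy, between the minima at the two ends of the path.

It also has a reaction energy of -71.4 kcal/mol at ωB97M-V/def2-TZVP//B3LYP-D3(BJ)/def2-SVP in the gas phase, in electronic energy, between the minima at the two ends of the path.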